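Start with what the drawing shows: `Fc1ccc([C:5]#[N+:4][O-:7])cc1.CC[C:1]#[CH:6]>>CC[c:1]1[c:5](-c2ccc(F)cc2)[n:4][o:7][cH:6]1`. The nitrile oxide `[O-:7][N+:4]#[C:5]c1ccc(F)cc1` carries a para-fluorophenyl ring on C5, with N4 and O7 beyond it. The alkyne `[CH:6]#[C:1]CC` has an ethyl group on C1 and a hydrogen on C6. Its partner in the comparison, `[CH:6]#[C:1]C(F)(F)F`, has a trifluoromethyl group on C1 in place of the ethyl group, and nothing else is altered. C5-C1 forms at the atom bearing the group, O7-C6 forms at the other end of the triple bond, and a five-membered ring closes. The change therefore sits directly on an atom that gains a bond.

What could be said from the structures alone? The forecaster reasoned that the trifluoromethyl group would pull electron density out of the triple bond and lower the alkyne's empty orbital. That should strengthen the interaction with the filled orbital of the dipole and stabilise the transition state. The ethyl group should leave the alkyne an ordinary partner. The forecaster expected the trifluoromethyl member to have the lower barrier. It reasoned that these cycloadditions would respond to substituents less steeply than many others, and it judged the gap accordingly.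

Unless something else is named, barriers are counted from the separated molecules and given in electronic energy, in the gas phase, at ωB97M-V/def2-TZVP//B3LYP-D3(BJ)/def2-SVP. On the direction of the effect, the blind forecast that the trifluoromethyl member would have the lower barrier holds: the barrier in electronic energy above the separated molecules at ωB97M-V/def2-TZVP//B3LYP-D3(BJ)/def2-SVP in the gas phase for the trifluoromethyl member, 10.5 kcal/mol, is lower than that for the ethyl member, 15.8 kcal/mol. As for its size, the blind forecast of 2.5 kcal/mol for the gap by which the trifluoromethyl member would lie below the other, both barriers taken in electronic energy above the separated molecules at ωB97M-V/def2-TZVP//B3LYP-D3(BJ)/def2-SVP in the gas phase, came out 2.8 kcal/mol too small. Read from one member to the other, the barrier in electronic energy above the separated molecules at ωB97M-V/def2-TZVP//B3LYP-D3(BJ)/def2-SVP in the gas phase of the ethyl member lies 5.3 kcal/mol above that of the trifluoromethyl member. A second pair of barriers stands beside these: the barrier in electronic energy above the separated molecules at B3LYP-D3(BJ)/def2-SVP in the gas phase for the ethyl member, 12.1 kcal/mol, is higher than that for the trifluoromethyl member, 6.7 kcal/mol.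

What, then, has to be known about the two saddle points? By bond order is meant the Wiberg bond order in the IAO basis, by charge the IAO charge, at B3LYP-D3(BJ)/def2-SVP. How far has C5-C1, on the changed atom, come when set beside O7-C6? At the transition state of the ethyl member, C5-C1 and O7-C6 are about equally far along, and at the transition state of the trifluoromethyl member, O7-C6 and C5-C1 are about equally far along. Where on the path do the two saddle points stand? The transition state is early in both members. Across the pair, the two members are about the same in the share of its change in bond order that C5-C1 has made, the share of its change in bond order that O7-C6 has made and the charge on O7, all at the transition state.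

And where does each step end? The reaction energy in electronic energy between the separate, relaxed molecules of the two sides at ωB97M-V/def2-TZVP//B3LYP-D3(BJ)/def2-SVP in the gas phase for the ethyl member, -81.8 kcal/mol, is higher than that for the trifluoromethyl member, -88.9 kcal/mol.

The charges on the reacting carbons are still open, and the atom carrying the group is the place to begin. At that atom, the charge on C1 at the transition state of the ethyl member, -0.06 e, is more positive than that at the transition state of the trifluoromethyl member, -0.15 e. At its new neighbour, the charge on C5 at the transition state of the ethyl member, 0.01 e, is more negative than that at the transition state of the trifluoromethyl member, 0.04 e. That leaves the hydrogen-bearing end of the triple bond, where the charge on C6 at the transition state of the ethyl member, -0.19 e, is more negative than that at the transition state of the trifluoromethyl member, -0.11 e. Does this charge go along with the barrier in this pair? In this pair the lower barrier in electronic energy above the separated molecules at ωB97M-V/def2-TZVP//B3LYP-D3(BJ)/def2-SVP in the gas phase goes with the less negative charge on C6 at the transition state.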